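`FC(F)(F)/[CH:8]=[CH:3]/[CH:9]=[CH2:5].CN(C)C(=O)C[CH:1]=[O:4]`

The ring of six reacting atoms runs through C5, C9, C3 and C8 of the diene `FC(F)(F)/[CH:8]=[CH:3]/[CH:9]=[CH2:5]` and through C1 and O4 of an aldehyde. In the dimethylcarbamoyl member the aldehyde is `CN(C)C(=O)C[CH:1]=[O:4]`; in the 2-furyl member it is `c1coc(C[CH:1]=[O:4])c1`. The drawn structures tell what must happen in this ring. C5-C1 forms, and C8-O4 forms in the same step. C1-O4 drops to a single bond, as do C5-C9 and C3-C8, and C9-C3 rises to a double bond. The dimethylcarbamoyl member ends as `CN(C)C(=O)C[C@H]1CC=C[C@@H](C(F)(F)F)O1`, the 2-furyl member as `FC(F)(F)[C@H]1C=CC[C@@H](Cc2ccco2)O1`, each a six-membered ring holding one oxygen atom.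

One group separates the two cases. It stands on the methylene carbon bonded to C1, outside the ring, and so it touches no reacting atom itself, though it sits one atom away from C1, a carbon that takes on a new bond. The trifluoromethyl group on C8 stays the same throughout, and so does the rest of the diene. Two questions are open. What does the exchange of this one group do to the barrier? And what happens to each new bond, at C1 and at the other end of the ring?

Energies come first. What follows is electronic energy at ωB97M-V/def2-TZVP on geometries from B3LYP-D3(BJ)/def2-SVP in the gas phase, with each barrier counted from the separated molecules, wherever nothing else is named. The dimethylcarbamoyl member has a 23.5 kcal/mol barrier in electronic energy above the separated molecules at ωB97M-V/def2-TZVP//B3LYP-D3(BJ)/def2-SVP in the gas phase for the dimethylcarbamoyl member. The 2-furyl member shows a 24.5 kcal/mol barrier in electronic energy above the separated molecules at ωB97M-V/def2-TZVP//B3LYP-D3(BJ)/def2-SVP in the gas phase for the 2-furyl member. Set directly against each other, the barrier in electronic energy above the separated molecules at ωB97M-V/def2-TZVP//B3LYP-D3(BJ)/def2-SVP in the gas phase of the 2-furyl member lies 1.1 kcal/mol above that of the dimethylcarbamoyl member.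

Now the two saddle points, each of them endo in the calculation. The carbon that carries the new bond nearest the group is C1, and the question there is how long C5-C1 is in each member. C5-C1 at the transition state of the dimethylcarbamoyl member, 1.98 Å, is shorter than that bond at the transition state of the 2-furyl member, 2.03 Å. What of the bond at the other end of the ring, C8-O4? C8-O4 at the transition state of the 2-furyl member, 2.02 Å, is shorter than that bond at the transition state of the dimethylcarbamoyl member, 2.07 Å.

Lengths alone leave open how far each bond has travelled along its own change. The bond orders are of Wiberg's kind, in the IAO basis, at B3LYP-D3(BJ)/def2-SVP. Within the dimethylcarbamoyl member, at the transition state of the dimethylcarbamoyl member, C8-O4 is less advanced than C5-C1. Across the pair, the two members are about the same in the share of its change in bond order that C5-C1 has made and the share of its change in bond order that C8-O4 has made, all at the transition state. As for the place of the saddle point along the path, the transition state is central in both members.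

Where does the step end in energy? The reaction energy in electronic energy between the separate, relaxed molecules of the two sides at ωB97M-V/def2-TZVP//B3LYP-D3(BJ)/def2-SVP in the gas phase for the dimethylcarbamoyl member, -29.5 kcal/mol, and that for the 2-furyl member, -30.0 kcal/mol, are about the same.

A second pair of barriers belongs beside the first, taken from the method that supplied the geometries. The barrier in electronic energy above the separated molecules at B3LYP-D3(BJ)/def2-SVP in the gas phase for the dimethylcarbamoyl member, 15.9 kcal/mol, is lower than that for the 2-furyl member, 19.4 kcal/mol.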